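What stands where, in the structures as drawn? The reaction is `c1ccc([N-:3][N+:9]#[CH:6])cc1.c1ccc([N:8]=[C:4]=[S:7])cc1>>c1ccc(-[n:3]2[n:9][cH:6][s:7]/[c:4]2=[N:8]/c2ccccc2)cc1`. On the left, a phenyl ring stands on N3, N3 is bonded to N9, and N9 is triply bonded to C6, which carries one hydrogen. On the right, a phenyl ring stands on N8, and N8 is joined to C4, which also holds S7.

The step drawn here, read from left to right, is a 1,3-dipolar cycloaddition of a nitrile imine to an isothiocyanate.

Partner A is `[CH:6]#[N+:9][N-:3]c1ccccc1`, which bears N3, C6 and N9, and partner B is `[S:7]=[C:4]=[N:8]c1ccccc1`, which bears C4, S7 and N8. Two bonds form, C6-S7 and N3-C4, and the product carries a five-membered ring. S7-C4 drops to a single bond, and C6-N9 drops from a triple to a double bond.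

Does an intermediate lie between the two sides, or one saddle point? The path has a single stage, and the optimised saddle point has a single imaginary frequency of 336i cm-1. How long are the new bonds there? The structure has C6-S7 at 2.29 Å and N3-C4 at 2.47 Å at the transition state. For comparison, the product has C6-S7 at 1.75 Å at the product end of the path and N3-C4 at 1.41 Å.

Lengths of two different bonds leave open how far each has come, and a sceptic asks for bond orders. Here bond orders are Wiberg bond orders in the IAO basis and charges are IAO charges, at B3LYP-D3(BJ)/def2-SVP. Which new bond has made the greater progress? The bond order of N3-C4 at the transition state, 0.17, is smaller than that of C6-S7, 0.41. In terms of the whole change, C6-S7 has made 36% of its change in bond order at the transition state, and N3-C4 has made 16% of its change in bond order. Along the path N3-C4 lags behind C6-S7. Where, then, does the saddle point lie between the two ends? On average the two forming bonds stand at 26% of their change in bond order at the transition state, and the saddle point is early.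

Which partner gives electrons? The frontier orbitals are one place to look: the gap from the HOMO of partner A to the LUMO of partner B at B3LYP-D3(BJ)/def2-SVP, 4.5 eV, is smaller than the gap from the HOMO of partner B to the LUMO of partner A at B3LYP-D3(BJ)/def2-SVP, 4.9 eV. The charges are a second place to look: partner A has taken up 0.11 e of charge at the transition state, and partner B has given up 0.11 e of charge at the transition state. Atom by atom, S7 carries -0.05 e on S7 at the reactant end of the path and then 0.09 e on S7 at the transition state.

How high is the climb? An energy needs its terms stated: the level is ωB97M-V/def2-TZVP//B3LYP-D3(BJ)/def2-SVP in the gas phase and the energies are given in electronic energy, unless something else is named; a barrier is counted from the separated molecules. The calculation gives a barrier in electronic energy above the separated molecules at ωB97M-V/def2-TZVP//B3LYP-D3(BJ)/def2-SVP in the gas phase that comes to 9.1 kcal/mol. And where does the step end? Its end point comes with a reaction energy in electronic energy between the separate, relaxed molecules of the two sides at ωB97M-V/def2-TZVP//B3LYP-D3(BJ)/def2-SVP in the gas phase that comes to -57.5 kcal/mol.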